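`CC(C)(C)[C:5](=[O:6])[Si:2](C)(C)C`

Question: how high is the barrier of this step, and how does that number depend on the starting point of the count, the level of theory and the medium?

Carbon C5 carries a tert-butyl group, a doubly bonded oxygen O6 and a trimethylsilyl group attached through Si2. The reaction as drawn is `CC(C)(C)[C:5](=[O:6])[Si:2](C)(C)C>>CC(C)(C)[C:5][O:6][Si:2](C)(C)C`. As drawn, from left to right, this step is a 1,2-shift of silicon from carbon to oxygen in an acylsilane. Read from left to right, the Si2-O6 bond forms and the Si2-C5 bond breaks. C5-O6 drops to a single bond. C5 ends with two bonds, one to the tert-butyl group and one to O6, and O6 links C5 to Si2.

From the structures one would expect the new Si2-O6 bond to be much stronger than the Si2-C5 bond that is lost. The forecaster reasoned that this gain would be balanced against the loss of the carbonyl pi bond and the cost of a divalent carbon. The forecaster expected the oxygen lone pair to stabilise the empty orbital on C5 by donation. It reasoned that the carbene should still lie clearly above the acylsilane. The forecaster pictured a transition structure with Si2 bridging C5 and O6. It thought that the low-lying empty orbitals of silicon would allow this bridging. The forecaster expected this bridged saddle point to lie higher still than the carbene.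

Now the climb itself. An energy needs a convention first: unless something else is named, an energy here is an electronic energy at ωB97M-V/def2-TZVP on geometries from B3LYP-D3(BJ)/def2-SVP in the gas phase, and a barrier is counted from the reactant at its lowest located minimum. The calculation gives a barrier in electronic energy above the reactant at its lowest located minimum at ωB97M-V/def2-TZVP//B3LYP-D3(BJ)/def2-SVP in the gas phase that comes to 29.2 kcal/mol. The blind forecast of 31.0 kcal/mol for the barrier in electronic energy above the reactant at its lowest located minimum at ωB97M-V/def2-TZVP//B3LYP-D3(BJ)/def2-SVP in the gas phase was 1.8 kcal/mol too high, which counts as a hit.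

Where does the count begin? The path has its own minimum at the reactant end, and for that minimum the computed result is a barrier in electronic energy above the minimum at the reactant end of the path at ωB97M-V/def2-TZVP//B3LYP-D3(BJ)/def2-SVP in the gas phase that comes to 29.2 kcal/mol.

Next comes the level of theory. With the saddle point and the minima on both sides kept as optimised at B3LYP-D3(BJ)/def2-SVP, the barrier in electronic energy above the reactant at its lowest located minimum in the gas phase comes to 36.6 kcal/mol at B3LYP-D3(BJ)/def2-SVP, 33.8 kcal/mol at M06-2X/6-311+G(d,p), 36.4 kcal/mol at ωB97X-D/6-311+G(d,p) and 29.2 kcal/mol at ωB97M-V/def2-TZVP. Two of these numbers can each be set against the first one. In electronic energy in the gas phase, the change from B3LYP-D3(BJ)/def2-SVP to M06-2X/6-311+G(d,p)//B3LYP-D3(BJ)/def2-SVP lowers the barrier, counted from the reactant at its lowest located minimum, by 2.8 kcal/mol. In the other comparison, in electronic energy in the gas phase, the change from B3LYP-D3(BJ)/def2-SVP to ωB97X-D/6-311+G(d,p)//B3LYP-D3(BJ)/def2-SVP moves the barrier, counted from the reactant at its lowest located minimum, by 0.2 kcal/mol, which counts as about the same.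

Three continuum treatments come last. Going from the gas phase to a conductor-like polarizable continuum model of acetonitrile at B3LYP-D3(BJ)/def2-SVP, in electronic energy, raises the barrier, counted from the reactant at its lowest located minimum, by 1.7 kcal/mol. Turning to another solvent, going from the gas phase to a conductor-like polarizable continuum model of toluene at B3LYP-D3(BJ)/def2-SVP, in electronic energy, moves the barrier, counted from the reactant at its lowest located minimum, by 0.9 kcal/mol, which counts as about the same. With a second model of that solvent, going from the gas phase to the SMD (solvation model based on density) continuum model of toluene at B3LYP-D3(BJ)/def2-SVP, in electronic energy, moves the barrier, counted from the reactant at its lowest located minimum, by 0.4 kcal/mol, which counts as about the same.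

That leaves where the step leads. The step has a reaction energy in electronic energy between the minima at the two ends of the path at ωB97M-V/def2-TZVP//B3LYP-D3(BJ)/def2-SVP in the gas phase that comes to 23.8 kcal/mol. The same ends carry a reaction energy in electronic energy between the minima at the two ends of the path at B3LYP-D3(BJ)/def2-SVP in the gas phase that comes to 30.4 kcal/mol. The relaxed molecules show a reaction energy in electronic energy between the separate, relaxed molecules of the two sides at ωB97M-V/def2-TZVP//B3LYP-D3(BJ)/def2-SVP in the gas phase that comes to 23.8 kcal/mol. The blind forecast of 22.0 kcal/mol for the reaction energy in electronic energy between the separate, relaxed molecules of the two sides at ωB97M-V/def2-TZVP//B3LYP-D3(BJ)/def2-SVP in the gas phase was 1.8 kcal/mol too low, which counts as a hit.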